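Both sides of this step hold the same atoms, the same bonds and the same two rings: `c1(c[cH:3][c:5]([c:6]([F:10])c1)-[c:2]1[c:9](c(c(C(O)=O)c([nH:7]1)=O)O)[CH2:4]C)N(C)C`. The energies and coordinates were produced by a neural network potential named OrbMol v2. The moving part is C2-C5, the bond that joins the pyridone ring to a benzene ring carrying F10 and, across from C5, a dimethylamino group. The motion is a turn around the bond linking two aromatic rings, by way of the flat form. Next to the axis, C9 bears a methylene carbon, N7 bears a hydrogen, C6 bears a fluorine and C3 bears a hydrogen. Going through the plane brings C9 past C3 and N7 past C6.

The forecaster, who saw only the drawing and the motion, took the edge where the ethyl group on C9 meets H3 on C3 as the costly contact in the flat form. That ethyl group could not easily retreat, because the neighbouring hydroxyl, locked in a hydrogen bond with the acid and carbonyl groups, held it from the far side. Its methylene could still turn the methyl out of the ring plane and leave only a hydrogen such as H4 pointing at H3, which softened the contact to about what a methyl group gives against an ortho hydrogen. On the other edge, H7 on N7 faced F10 on C6, a weak attraction that cost little and might even help. The dimethylamino donor para to the axis fed the electron-poor pyridone through the bond and added a further pull toward flatness. The forecaster therefore called the flat passage moderately cheap, and the starting form clearly twisted by the ethyl group yet short of perpendicular.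

The potential approximates ωB97M-V with def2-TZVPD. Here is what the calculation gave for the turn, energy first and geometry after. Counting starts at the first minimum, with gas-phase electronic energy. The turn passes through a saddle point 8.5 kcal/mol above the start. The path was traced from a single starting conformer. For the barrier the guess came to 6.0 kcal/mol, 2.5 kcal/mol too low. End minus start is 0.3 kcal/mol, too little to call one the lower.

How far apart do the ring planes sit along the path? The angle between the two ring planes reads 5° at the top of the barrier, against about 55° in the starting form and about 70° in the final form. For the twist at the start the guess stood at 52°, about 3° too narrow. What happens at the two edges of the molecule? On the edge where C9 faces C3, the closest contact at the top of the barrier is H4···H3 at 1.74 Å. Where N7 passes C6, H7···F10 closes to 1.79 Å at the top of the barrier. The dihedral angle C9-C2-C5-C6 measures 174° at the top of the barrier. And what does the axis itself do? In the starting form C2-C5 is 1.48 Å, at the top of the barrier 1.49 Å, in the final form 1.48 Å. The angle N7-C2-C5 runs from 115° through 115° at the top of the barrier to 116°. One last word on coverage. The passage with C9 facing C6 was not computed.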